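`[CH2:7]=[O+:3][O-:5].c1cc([CH:2]=[CH2:6])ccn1>>c1cc([C@H:2]2[O:5][O:3][CH2:7][CH2:6]2)ccn1`

`[CH2:7]=[O+:3][O-:5].CN(C)C(=O)[CH:2]=[CH2:6]>>CN(C)C(=O)[C@H:2]1[O:5][O:3][CH2:7][CH2:6]1`

The pair shown is made of two reactions of a single class: from left to right as drawn, a 1,3-dipolar cycloaddition of a carbonyl oxide to an alkene each time.

The 4-pyridyl member and the dimethylcarbamoyl member start from the same left-hand partner, the carbonyl oxide, whose chain runs from the methylene carbon C7 through the middle oxygen O3, which carries the plus charge, to the end oxygen O5, which carries the minus charge. The other molecule on the left in each case is a terminal alkene, with C6 as its methylene end and C2 as the carbon that holds one hydrogen and the group. Each right-hand side is a single molecule, a saturated five-membered ring made of C2, O5, O3, C7 and C6, with the formal charges gone. Two bonds are new in that ring: C7-C6 forms between the two methylene carbons, and O5-C2 forms between the end oxygen and the substituted carbon. Two double bonds are gone: C7-O3 drops to a single bond, and so does C6-C2. The one thing changed from one member to the other is the group on C2: a 4-pyridyl ring, joined through the ring carbon opposite its nitrogen, in the 4-pyridyl member, and a dimethylcarbamoyl group, joined through its carbonyl carbon, in the dimethylcarbamoyl member. On both sides of each reaction that group sits directly on C2, an atom whose bonds change.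

The reaction energies compared are electronic ones, from the single level B3LYP-D3(BJ)/def2-SVP; two reaction energies within 1.0 kcal/mol of each other are too close to call; otherwise the more negative one is named as the lower; for both members the reaction energy is taken between the separate, relaxed molecules of the two sides, right-hand side less left-hand side; the same structures, those optimised in the gas phase, are used in both media. The reaction energies in the gas phase are -66.0 kcal/mol (the 4-pyridyl member) and -68.8 kcal/mol (the dimethylcarbamoyl member), so that the dimethylcarbamoyl member lies 2.8 kcal/mol lower. The 4-pyridyl member's reaction energy in a conductor-like polarizable continuum model of acetonitrile amounts to -61.4 kcal/mol, the dimethylcarbamoyl member's to -62.7 kcal/mol, so that the dimethylcarbamoyl member lies 1.3 kcal/mol lower. Run the dimethylcarbamoyl member's reaction forwards and the 4-pyridyl member's backwards, on paper: the energy of that exchange is the dimethylcarbamoyl member's reaction energy less the 4-pyridyl member's. The 4-pyridyl member's reaction energy shifts by +4.6 kcal/mol between the gas phase and the conductor-like model of acetonitrile; the dimethylcarbamoyl member's shifts by +6.1 kcal/mol: the difference goes from -2.8 kcal/mol to -1.3 kcal/mol, a change of 1.5 kcal/mol. For 196 pairs from 175 reactions of the class, a reaction energy shifts by 4.6 kcal/mol in the median, a difference by 0.6 kcal/mol (sizes only); eight in ten differences change by 1.1 kcal/mol at most; a lower member can be named in the gas phase in 136 pairs: in the conductor-like model of acetonitrile the same member is lower in 127, the other in none, and the call is too close in 9; that count includes this pair. Looking ahead to the next pair of this class, the difference in the gas phase serves as the estimate in the conductor-like model of acetonitrile, to within 1.1 kcal/mol eight times out of ten; the lower member stays the lower in 127 of 136 pairs that can be ranked; for a single reaction energy the median shift is 4.6 kcal/mol, two times the difference's 0.6 kcal/mol or more; whether the continuum model is right in itself, these counts do not say. The rule, applied to this pair, misses by 1.5 kcal/mol, outside the 1.1 kcal/mol allowed; in the gas phase as in the conductor-like model of acetonitrile, the lower reaction energy belongs to the dimethylcarbamoyl member.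

How often such an estimate holds was counted on some computed cases of the class; for further cases it may hold less often.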